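What can be read off the drawings before any energy is known? In `Cl[C:3]#[N+:2][O-:1]` a chlorine sits on C3, and O1 carries the formal negative charge next to the positive N2. In `COC(=O)[C:4]#[C:5]C(C)(C)C` the methyl ester group stands on C4 and the tert-butyl group on C5. Two bonds must form, C3-C4 and O1-C5, and they close the ring of `COC(=O)[c:4]1[c:3](Cl)[n:2][o:1][c:5]1C(C)(C)C`, with the reacting atoms in a ring of five atoms at the saddle point.

How high would one place the barrier from this alone? The forecaster reasoned that the chlorine on the dipole and the ester on the alkyne should keep the frontier orbital gap small. It thought that the tert-butyl group and a mismatch of polarity in this orientation would add to the cost, but it was mistaken about the mismatch: the polarities match, since the nucleophilic O1 meets C5, the electrophilic carbon of the alkyne. For the reaction energy the forecaster argued that two pi bonds are traded for two sigma bonds, and it expected the newly made heteroaromatic ring to add further stabilisation.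

Which barrier is meant has to be fixed before a number can count: barriers are counted from the separated molecules; unless something else is named they are given in electronic energy, in the gas phase, at ωB97M-V/def2-TZVP//B3LYP-D3(BJ)/def2-SVP. For this saddle point the calculation finds an 8.3 kcal/mol barrier in electronic energy above the separated molecules at ωB97M-V/def2-TZVP//B3LYP-D3(BJ)/def2-SVP in the gas phase. On the height of the climb, the blind forecast of 14.0 kcal/mol for the barrier in electronic energy above the separated molecules at ωB97M-V/def2-TZVP//B3LYP-D3(BJ)/def2-SVP in the gas phase was 5.7 kcal/mol too high. The other side of the step comes out as a -98.0 kcal/mol reaction energy in electronic energy between the separate, relaxed molecules of the two sides at ωB97M-V/def2-TZVP//B3LYP-D3(BJ)/def2-SVP in the gas phase. The blind forecast of -65.0 kcal/mol for the reaction energy in electronic energy between the separate, relaxed molecules of the two sides at ωB97M-V/def2-TZVP//B3LYP-D3(BJ)/def2-SVP in the gas phase was 33.0 kcal/mol too high.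

What does the kind of energy do to the figure? With vibrations at their lowest level counted in, going from electronic energy to electronic energy with zero-point energy at B3LYP-D3(BJ)/def2-SVP in the gas phase moves the barrier, counted from the separated molecules, by 0.6 kcal/mol, which counts as about the same. The enthalpy of activation is the enthalpy of the saddle point minus that of the starting molecules, thermal energy included. Here going from electronic energy to enthalpy at B3LYP-D3(BJ)/def2-SVP in the gas phase moves the barrier, counted from the separated molecules, by 0.2 kcal/mol, which counts as about the same. Free energy is another matter: going from electronic energy to free energy (harmonic, 1 atm) at B3LYP-D3(BJ)/def2-SVP in the gas phase raises the barrier, counted from the separated molecules, by 15.2 kcal/mol. With the low modes treated otherwise and the standard state changed, the result is a 20.4 kcal/mol barrier in free energy (low modes after Grimme, 1 M) above the separated molecules at ωB97M-V/def2-TZVP//B3LYP-D3(BJ)/def2-SVP in the gas phase.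

What does the choice of level do on the same geometries? Set side by side, on the geometries optimised at B3LYP-D3(BJ)/def2-SVP, the saddle point's and those of the minima on both sides, the barrier in electronic energy above the separated molecules in the gas phase comes to 3.5 kcal/mol at B3LYP-D3(BJ)/def2-SVP, 8.4 kcal/mol at M06-2X/6-311+G(d,p), 11.6 kcal/mol at M06-2X/def2-TZVP, 11.6 kcal/mol at ωB97X-D/def2-TZVP and 8.3 kcal/mol at ωB97M-V/def2-TZVP.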